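The two reactants, `[CH2:8]=[CH:1][O:9][C@@H:3]([CH:2]=[CH2:5])c1ccoc1` and `[CH2:8]=[CH:1][O:9][C@@H:3]([CH:2]=[CH2:5])c1ccncc1`, are drawn on one skeleton. O9 joins a vinyl unit, C1 and C8, to C3, and C3 also bears a second vinyl unit, C2 and C5. The two differ in one group, the ring on C3: a 3-furyl group in the first, a 4-pyridyl group in the second. As drawn, C8-C5 forms and O9-C3 breaks, while C1-O9 and C3-C2 each rise to a double bond and C8-C1 and C2-C5 each drop to a single bond. The reacting atoms form a ring of six atoms, and the transition state is a boat in both members. The varied group therefore sits directly on a reacting atom, a carbon that gives up its bond to O9 and becomes one end of the C3-C2 double bond.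

From the structures the forecaster reasoned that C3 would take on positive character at the transition state. It expected the 3-furyl ring to donate into C3 and to stabilise that transition state. The forecaster argued that the nitrogen of the 4-pyridyl ring would pull electron density away from C3, and it expected weaker donation into the forming alkene. The forecaster concluded that the 3-furyl member would have the lower barrier, and it guessed a definite gap between the two.

Energies are given in electronic energy at ωB97M-V/def2-TZVP//B3LYP-D3(BJ)/def2-SVP in the gas phase, unless something else is named, and a barrier is counted from the reactant at its lowest located minimum. The blind forecast that the 3-furyl member would have the lower barrier holds: the barrier in electronic energy above the reactant at its lowest located minimum at ωB97M-V/def2-TZVP//B3LYP-D3(BJ)/def2-SVP in the gas phase for the 4-pyridyl member, 35.8 kcal/mol, is higher than that for the 3-furyl member, 33.6 kcal/mol. As for the size of the gap, the blind forecast of 1.5 kcal/mol for the gap by which the 3-furyl member would lie below the other, both barriers taken in electronic energy above the reactant at its lowest located minimum at ωB97M-V/def2-TZVP//B3LYP-D3(BJ)/def2-SVP in the gas phase, came out 0.7 kcal/mol too small, which counts as a hit. In the calculation, the barrier in electronic energy above the reactant at its lowest located minimum at ωB97M-V/def2-TZVP//B3LYP-D3(BJ)/def2-SVP in the gas phase of the 3-furyl member lies 2.2 kcal/mol below that of the 4-pyridyl member.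

What do the two transition states look like? The bond orders are of Wiberg's kind, in the IAO basis and the charges are IAO charges, at B3LYP-D3(BJ)/def2-SVP. The varied ring stands on C3. The bond to ask about next is O9-C3, with C8-C5 as the other bond that is made or broken. At the transition state of the 3-furyl member, C8-C5 is less advanced than O9-C3. At the transition state of the 4-pyridyl member, C8-C5 is less advanced than O9-C3.

Where each saddle point stands on the path is the next matter. The transition state is central in both members. The reacting atoms as a whole come next. The two members are about the same in the mean share of their change in bond order that the two forming and breaking bonds have made, the charge on C8, the charge on O9, the charge on C3, the charge on C5 and the synchronicity, all at the transition state.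

The step ends in `[O:9]=[CH:1][CH2:8][CH2:5]/[CH:2]=[CH:3]/c1ccoc1` and `[O:9]=[CH:1][CH2:8][CH2:5]/[CH:2]=[CH:3]/c1ccncc1`, and each product carries its ring on the double bond between C3 and C2. The reaction energy in electronic energy between the separate, relaxed molecules of the two sides at ωB97M-V/def2-TZVP//B3LYP-D3(BJ)/def2-SVP in the gas phase for the 3-furyl member, -21.1 kcal/mol, is lower than that for the 4-pyridyl member, -19.8 kcal/mol. At the level of the geometries themselves, the barrier in electronic energy above the reactant at its lowest located minimum at B3LYP-D3(BJ)/def2-SVP in the gas phase for the 4-pyridyl member, 28.1 kcal/mol, is higher than that for the 3-furyl member, 25.4 kcal/mol.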